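Two fluorinated groups sit next to the reacting atoms in `FC(F)[C@H:6]([CH:2]=[CH2:7])[O:9][C:1](C(F)(F)F)=[NH:8]>>FC(F)/[CH:6]=[CH:2]\[CH2:7][NH:8][C:1](C(F)(F)F)=[O:9]`. As drawn, from left to right, this step is a [3,3]-sigmatropic rearrangement of an allylic imidate to an amide (the Overman type). In the reactant, C6 is a stereocentre: it bears one hydrogen, a difluoromethyl group, O9 and the vinyl carbon C2, whose double bond runs out to the terminal methylene carbon C7. O9 links C6 to C1, and C1 carries a trifluoromethyl group and a double bond to N8, which bears one hydrogen. In the step, O9-C6 breaks and N8-C7 forms. C2-C7 drops to a single bond and C6-C2 rises to a double bond, while N8-C1 drops to a single bond and C1-O9 rises to a double bond. The product is an amide: N8 now bears C7, and O9 is the carbonyl oxygen on C1. C6 is now an alkene carbon, with the difluoromethyl group drawn on the same side of the new double bond as C7. At the saddle point, C6, C2, C7, N8, C1 and O9 form a ring of six atoms, a chair. B3LYP-D3(BJ)/def2-SVP, gas phase, for energies, geometries and harmonic frequencies alike; in this class one molecule passes through the saddle point, and both barriers count from the reactant at its lowest located minimum. To the electronic barrier is added the change in zero-point energy, the energy that a molecule's vibrations keep even at absolute zero. The electronic barrier of this step, 34.3 kcal/mol, becomes 33.6 kcal/mol with zero-point energy: the correction amounts to -0.7 kcal/mol. -1.2 kcal/mol is the median correction over 226 of the class's steps, and -1.7 kcal/mol to -0.9 kcal/mol holds four in five of them; the step told here lies over that range. An estimate for a further step of the class: its electronic barrier with 1.2 kcal/mol taken off, give or take 0.5 kcal/mol; at least four counted steps in five bear that out. Tried on this step: 34.3 kcal/mol with 1.2 kcal/mol taken off comes to 33.1 kcal/mol; the calculation gives 33.6 kcal/mol: 0.5 kcal/mol off, inside the margin; the margin is the greater distance from the median to an end of the range, so a step past the end nearer the median may still fall inside it.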